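I write down the first reaction: `O=[CH:11][NH:5][C:1](O)=[O:8]>>[H]/[N:5]=[C:1](\O)[O:8][CH:11]=O`. Then the second reaction: `C[CH:13](C)[NH:9][N:3]=[CH2:7]>>C[C-:13](C)/[NH+:9]=[N:3]\[CH3:7]`. Which has the higher barrier, the formyl group that moves from nitrogen to oxygen or the hydrogen that moves from carbon to carbon, and how far apart do the two lie in free energy?

I take the left side of the first reaction. I count six heavy atoms: two carbons, one nitrogen, three oxygens. N5 stands in the middle. It carries a hydrogen and two carbons. One of those carbons is C11, a formyl carbon with its own hydrogen and a double bond to an oxygen. The other is C1, a carboxyl carbon with a hydroxyl group and a double bond to O8. So the molecule is a carbamic acid with a formyl group on its nitrogen, and that nitrogen has a carbonyl group on each side.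

Now the right side. N5 still holds its hydrogen. C11 still holds its hydrogen and its doubly bonded oxygen, but it sits on O8 now. C1 keeps its hydroxyl group. The hydrogens sit on C11, on N5 and on the hydroxyl oxygen, and each stays where it is.

I read the changes bond by bond. C11-O8 forms. N5-C11 breaks. N5-C1 rises to a double bond. C1-O8 drops to a single bond. That makes four changes, and I stop there. In the transition state the reacting atoms form a ring of four atoms: N5, C1, O8 and C11. At the end O8 bridges C1 and C11, and C1 carries a double bond to nitrogen where it had one to oxygen. The formyl group has walked from N5 to O8.

Now the second reaction. I count six heavy atoms here too: four carbons and two nitrogens, with no oxygen anywhere. A chain runs C7, N3, N9, C13. C7 is a methylene end with a double bond to N3. N3 has a single bond to N9. N9 carries a hydrogen and an isopropyl group. C13 is the branching carbon of that group, with H13 and two methyl groups on it. The drawing has no charge on any atom. The hydrogens sit on the two methyl groups, on C13, on N9 and on C7.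

The right side. The former H13 sits on C7, and C7 has become a methyl group on N3. I read the changes again. C7-H13 forms. C13-H13 breaks. C7-N3 drops to a single bond. The two nitrogens are drawn with a double bond between them. N9 keeps its hydrogen and bears a formal positive charge. C13 bears a formal negative charge and keeps its two methyl groups.

I compare the two drawings. Each one moves something along a short chain of atoms. In the first reaction the moving unit is a formyl group with a carbon and an oxygen in it. In the second reaction it is a lone hydrogen. The first reaction ends with no formal charge on any atom. The second reaction ends with opposite formal charges on neighbouring atoms. The first reaction is rich in oxygen and the second has none, so the two drawings part in their elements as well.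

Laid side by side, one or more of the bonds that form or break in the second reaction end at a hydrogen atom, in the first reaction none does; both start from one molecule and end as one; the two are paired because their electronic barriers lie within 5.0 kcal/mol, their heavy atoms within three, they share no molecule and are not of one class.

Each barrier is counted from the minimum at the reactant end of the path; all stand at ωB97M-V/def2-TZVP on geometries from B3LYP-D3(BJ)/def2-SVP in the gas phase. Temperature 298.15 K; zero-point and thermal terms from a frequency calculation at B3LYP-D3(BJ)/def2-SVP.

The first reaction's barrier in kcal/mol: electronic energy 47.5; with zero-point energy 45.7; enthalpy 45.4; free energy (harmonic, 1 atm) 46.1; free energy (low modes after Grimme, 1 M) 46.1.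

For the second reaction, in kcal/mol: 49.7 in electronic energy, 46.8 with zero-point energy, 46.4 as an enthalpy, 47.1 as a free energy (harmonic, 1 atm), 47.1 as a free energy (low modes after Grimme, 1 M).

A move of the standard state from 1 atm to 1 M changes neither free-energy barrier: one species goes in and one saddle point comes out in each reaction. Apart from the standard state, the last step moves the first reaction's barrier by 0.0 and the second's by 0.0 kcal/mol: the low modes' treatment after Grimme.

The second reaction's barrier is the higher by 2.2 kcal/mol in electronic energy; in free energy (low modes after Grimme, 1 M) no more than 1.0 kcal/mol lies between the two. Step by step, the first reaction's barrier less the second's changes by +1.1 with zero-point energy, by +0.1 on the way to enthalpy, by 0.0 on the way to free energy and by 0.0 kcal/mol in the last step: together +1.2 kcal/mol, from -2.2 kcal/mol in electronic energy to -1.0 kcal/mol in free energy (low modes after Grimme, 1 M); a plus raises the first reaction's barrier against the second's. The largest of the four parts is that of zero-point energy; in 74 of every 100 pairs of this kind (a hydrogen at the changing bonds in one reaction alone; both from one molecule to one) chosen as this one is, computed alike, in which one step leads at all, the same step leads. Zero-point energy shifts the second reaction's barrier by -2.9 and the first reaction's by -1.8 kcal/mol; the lower of the two steps is the second reaction's.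

In the drawing, C13-H13 sits on the branching carbon of the isopropyl group, the carbon bonded to N9.

Counted off the drawings, the first reaction has three bonds to hydrogen at its start and the second ten. The first reaction has three modes above 2,500 cm-1 in the reactant and three at the saddle point; the second has ten and nine; in both the first count equals the number of bonds to hydrogen atoms; in the second reaction one bond to hydrogen breaks, C13-H13, and one such mode is missing at the saddle point; in the first reaction none breaks and none is missing. The first reaction's zero-point step has +0.2 from the modes above 2,500 cm-1 and -2.0 kcal/mol from all other modes together, the second's -4.8 and +1.9 kcal/mol: the part of the modes above 2,500 cm-1 is the lower in the second reaction. The zero-point step is the lower where a hydrogen is among the atoms whose bonds form or break, as in 79 of 100 pairs of this kind; here every pair of the kind is counted, whichever step leads, and only the two zero-point steps are compared. In the second reaction one stretch of a bond to hydrogen, a mode above 2,500 cm-1, is there in the reactant and not at the saddle point: that of the bond that breaks; its zero-point energy comes off the barrier; the modes above 2,500 cm-1 put 5.0 kcal/mol between the two zero-point steps, and all other modes together close 3.9 kcal/mol of that gap again.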